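Two ends of one open chain carry the reacting atoms in `O=[C:1]=[CH:5]/[CH:8]=[C:7](/C1CCCC1)[CH:4]=[CH2:6]>>O=[C:1]1[CH2:6][CH:4]=[C:7](C2CCCC2)[CH:8]=[CH:5]1`. The step drawn here, read from left to right, is a six-electron ring closure of a dienylketene to a cyclohexa-2,4-dienone. At one end stands C1, the ketene carbon, which bears the oxygen and no hydrogen. At the other end stands C6, the methylene end of a vinyl group, with two hydrogens and no substituent. C5, next to C1, and C4, next to C6, each bear one hydrogen. The one substituent on the chain is a cyclopentyl group on C7, two bonds away from C6. The molecule on the right, `O=[C:1]1[CH:5]=[CH:8][C:7](C2CCCC2)=[CH:4][CH2:6]1`, is a ketone with a six-membered carbon ring. C1 is its carbonyl carbon and C6 its one ring methylene, directly bonded to each other. That link is the one new bond: C1-C6 forms as a single bond between the two former chain ends. No link between two atoms is gone from the product side; what is lost is double-bond character. C1-C5 drops to a single bond, C8-C7 drops to a single bond, and C4-C6 drops to a single bond. C5-C8 rises to a double bond and C7-C4 rises to a double bond. On the product side the cyclopentyl group stands on a doubly bonded ring carbon, C7. A reaction energy here is the product side's energy less the reactant side's, taken between the reactant and the product, each at its lowest located minimum; in this class one molecule becomes another; the level is B3LYP-D3(BJ)/def2-SVP in the gas phase, for geometries and harmonic frequencies too; free energies are for ideal gases at 298.15 K, each species at 1 atm. This step has an electronic reaction energy of -27.8 kcal/mol; in free energy it stands at -25.7 kcal/mol: a correction of +2.1 kcal/mol. The number of molecules stays the same, so translation and nearly all rotation carry over: the entropy term alone comes to +1.2 kcal/mol; the rest of the correction, +0.9 kcal/mol, is zero-point energy and thermal enthalpy. Class aside, over 14,077 computed steps in which one molecule becomes another, none larger than 26 non-hydrogen atoms, the corrections centre on a median of 0.0 kcal/mol, with four in five between -1.7 kcal/mol and +2.8 kcal/mol; a step of an unknown class can go by its electronic reaction energy alone, give or take 2.8 kcal/mol. The 127 steps counted for this class have their median correction at +3.4 kcal/mol, and four in five of the corrections lie between +2.6 kcal/mol and +4.3 kcal/mol; this step lies under that range. The reaction energy in free energy of a further step of this class is estimated by its electronic reaction energy plus 3.4 kcal/mol, the margin being 0.9 kcal/mol (how far that range reaches from its median); neither margin says how accurate a reaction energy is at this level: each measures the spread of the correction. This step by the coarser rule: -27.8 kcal/mol unchanged, against -25.7 kcal/mol from the calculation, a gap of 2.1 kcal/mol, inside that rule's margin of 2.8 kcal/mol. With the class known, -27.8 kcal/mol plus 3.4 kcal/mol comes to -24.4 kcal/mol, which leaves 1.3 kcal/mol to the computed -25.7 kcal/mol, outside the class's margin of 0.9 kcal/mol; of the two the class's rule lands nearer.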